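`C[C:9](=[O:2])[C:3](c1ccncc1)=[C:1]=[O:5].C[CH:7]=[O:4]>>C[C:9]1=[C:3](c2ccncc2)[C:1](=[O:5])[O:4][C@H:7](C)[O:2]1`

`CC(C)C[C:3]([C:9](C)=[O:2])=[C:1]=[O:5].C[CH:7]=[O:4]>>CC(C)C[C:3]1=[C:9](C)[O:2][C@@H:7](C)[O:4][C:1]1=[O:5]`

The pair shown is made of two reactions of a single class: from left to right as drawn, a [4+2] cycloaddition of an alpha-oxoketene with a carbonyl compound to a 1,3-dioxin-4-one each time.

The two structures differ at one position: C3 carries a 4-pyridyl group in the 4-pyridyl member and an isobutyl group in the isobutyl member. The left-hand side of each reaction holds two separate molecules. One is an alpha-oxoketene, in which C3 is double-bonded to C1, the central carbon of the ketene unit with O5, and single-bonded to C9, the carbonyl carbon of an acetyl group with oxygen O2. The other is acetaldehyde, with carbonyl carbon C7 and carbonyl oxygen O4. The right-hand side holds one molecule, built on a six-membered ring of the atoms O2, C9, C3, C1, O4 and C7. In both members two bonds form, O2-C7 and C1-O4, and these join the two molecules of the left-hand side. O2-C9 drops to a single bond, C3-C1 drops to a single bond, and C7-O4 drops to a single bond. C9-C3 rises to a double bond. The changed group stands on C3 on both sides, so it sits on an atom whose bonds change. It is attached through a ring carbon opposite the nitrogen in the 4-pyridyl member and through a methylene carbon in the isobutyl member. C1 of the new bond C1-O4 is the neighbour of C3, and O2 of the new bond O2-C7 lies two bonds from C3, through C9.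

A reaction energy is, for both members, the difference between the separate, relaxed molecules of the two sides, left-hand side subtracted from right-hand side; reaction energies are ranked with their signs, the more negative being the lower, and not ranked at 1.0 kcal/mol or less apart; the four numbers rest on the structures optimised in the gas phase; what is compared throughout is the electronic reaction energy at B3LYP-D3(BJ)/def2-SVP.

In the gas phase the 4-pyridyl member shows a reaction energy of -35.5 kcal/mol, the isobutyl member one of -34.2 kcal/mol: the 4-pyridyl member is lower in reaction energy by 1.3 kcal/mol.

For the reaction energy in a conductor-like polarizable continuum model of toluene the calculation returns -34.6 kcal/mol for the 4-pyridyl member and -33.3 kcal/mol for the isobutyl member, so that the 4-pyridyl member lies 1.3 kcal/mol lower.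

Subtracting the 4-pyridyl member's reaction energy from the isobutyl member's gives the energy of a formal exchange: the isobutyl member's reaction forwards, the 4-pyridyl member's backwards.

As the medium changes, the 4-pyridyl member's reaction energy shifts by +0.9 kcal/mol, the isobutyl member's by +0.9 kcal/mol: the difference stays at +1.3 kcal/mol, the same to the tenth.

Within the class (824 counted pairs from 468 reactions), signs aside, the median is 0.9 kcal/mol for a reaction energy's shift and 0.3 kcal/mol for a difference's change, and 0.6 kcal/mol bounds the change in eight pairs out of ten; for the 551 pairs that can be ranked in the gas phase, the ranking in the conductor-like model of toluene is the same in 524, reversed in none and too close to call in 27; this pair is part of that count.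

For a pair of the class that was not counted, take the difference as it stands in the gas phase and use that value in the conductor-like model of toluene: eight pairs out of ten stay within 0.6 kcal/mol; the ranking is kept in 524 of 551 ranked pairs; for a single reaction energy the median shift is 0.9 kcal/mol, two times the difference's 0.3 kcal/mol or more; the accuracy of the continuum model is not what these counts test.

In this pair the difference is the same to the tenth at both settings, within the rule's 0.6 kcal/mol; and the 4-pyridyl member keeps the lower reaction energy from the gas phase to the conductor-like model of toluene.

How often such an estimate holds was counted on some computed cases of the class; for further cases it may hold less often.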